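`O=C[C@@H:3]1[CH2:9][C:8](c2ccccc2)=[N:6]1>>O=C/[CH:3]=[N:6]\[C:8](c1ccccc1)=[CH2:9]`

`CC(=O)[C@@H:3]1[CH2:9][C:8](c2ccccc2)=[N:6]1>>CC(=O)/[CH:3]=[N:6]\[C:8](c1ccccc1)=[CH2:9]`

The pair shown is made of two reactions of a single class: from left to right as drawn, a four-electron ring opening of a 1-azetine each time.

The left-hand side of the formyl member and of the acetyl member alike is a four-membered ring of three carbons and one nitrogen, with a phenyl group on one ring carbon and a carbonyl-bearing group on another. In this ring, C3 is bonded to N6 and to C9, C9 to C8, and C8 to N6 by a double bond; the phenyl group stands on C8. The right-hand side of each reaction is an open chain in which the atoms stand in the sequence C9, C8, N6, C3, with C9 a terminal methylene carbon. From left to right, C9-C3 breaks, N6-C3 rises to a double bond, C9-C8 rises to a double bond, and C8-N6 drops to a single bond. The one group changed from member to member is the group on C3: a formyl group in the formyl member, an acetyl group in the acetyl member. On both sides of each reaction it sits directly on C3, an atom whose bonds change.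

Gas phase and electronic energy are common to the four reaction energies; one definition serves both members: right-hand side less left-hand side, taken between the reactant and the product, each at its lowest located minimum; reaction energies are ranked with their signs, the more negative being the lower, and not ranked at 1.0 kcal/mol or less apart; the four numbers rest on the structures optimised at B3LYP-D3(BJ)/def2-SVP. The reaction energies at B3LYP-D3(BJ)/def2-SVP are -0.9 kcal/mol (the formyl member) and 1.5 kcal/mol (the acetyl member), so that the formyl member lies 2.4 kcal/mol lower. The formyl member's reaction energy at ωB97M-V/def2-TZVP amounts to 4.3 kcal/mol, the acetyl member's to 5.9 kcal/mol: the formyl member is lower in reaction energy by 1.6 kcal/mol. Run the acetyl member's reaction forwards and the formyl member's backwards, on paper: the energy of that exchange is the acetyl member's reaction energy less the formyl member's. The shifts from B3LYP-D3(BJ)/def2-SVP to ωB97M-V/def2-TZVP are +5.2 kcal/mol (the formyl member) and +4.4 kcal/mol (the acetyl member); the difference was +2.4 kcal/mol and becomes +1.6 kcal/mol: a change of 0.8 kcal/mol. For 399 pairs from 336 reactions of the class, signs aside, the median is 5.2 kcal/mol for a reaction energy's shift and 0.8 kcal/mol for a difference's change, and 1.6 kcal/mol bounds the change in eight pairs out of ten; for the 308 pairs that can be ranked at B3LYP-D3(BJ)/def2-SVP, the ranking at ωB97M-V/def2-TZVP is the same in 261, reversed in none and too close to call in 47; that count includes this pair. If the pair is a new one of this class, take the difference as it stands at B3LYP-D3(BJ)/def2-SVP and use that value at ωB97M-V/def2-TZVP: eight pairs out of ten stay within 1.6 kcal/mol; in 261 of the 308 ranked pairs the lower member stays the same; the 0.8 kcal/mol of a difference compares with 5.2 kcal/mol for a reaction energy on its own: at least double; agreement between the two settings is counted; the accuracy of either level is a separate matter. This pair: a change of 0.8 kcal/mol in the difference, within the 1.6 kcal/mol that covers eight pairs in ten; the formyl member stays the lower member, at B3LYP-D3(BJ)/def2-SVP and at ωB97M-V/def2-TZVP.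

How often such an estimate holds was counted on some computed cases of the class; for further cases it may hold less often.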